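`C[C:1](=O)[O:4]/[C:3](C)=[C:2](/C1CC1)[C:8](C(F)(F)F)=[O:9]`

Trifluoromethyl on C8, methyl on C3, a cyclopropyl ring on C2 between them: those are the groups next to the reacting atoms in `C[C:1](=O)[O:4]/[C:3](C)=[C:2](/C1CC1)[C:8](C(F)(F)F)=[O:9]>>C[C:1](=O)[O:9]/[C:8](C(F)(F)F)=[C:2](/C1CC1)[C:3](C)=[O:4]`. The step drawn here, read from left to right, is a 1,5-shift of an acyl group between the two oxygens of an enol ester of a 1,3-dicarbonyl compound.

Now the reactant, atom by atom. C2 and C3 share the carbon-carbon double bond, and each carries two substituents. C3 bears its methyl group and O4, the ester oxygen, which is bonded to the acetyl carbon C1. C1 also carries a methyl group and a doubly bonded oxygen, and neither of those bonds is on the list of changes. C2 bears the cyclopropyl ring, three carbons in all, and C8. C8 is a ketone carbon: it holds the trifluoromethyl group and a double bond to O9. As drawn, O4 and C8 stand on the same side of the double bond between C2 and C3.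

Two bonds at C1 are in play: O9-C1 forms and O4-C1 breaks, so the acetyl group passes from one oxygen to the other. Along the chain between those oxygens, four bonds change their order. C3-O4 rises to a double bond, C2-C3 drops to a single bond, C8-C2 rises to a double bond, and O9-C8 drops to a single bond. Every link in that chain stays in place.

What is new in the product: C3 is a methyl ketone carbon, and C8 is the enol carbon, bearing the trifluoromethyl group and the acylated oxygen O9. As drawn, O9 and C3 stand on the same side of the new double bond, with the cyclopropyl ring still on C2.

Geometries from B3LYP-D3(BJ)/def2-SVP; on them electronic energies in the gas phase, barriers from the reactant at its lowest located minimum. -2.2 kcal/mol: by so much this step's barrier moves from M06-2X/def2-TZVP, 17.7 kcal/mol, to ωB97M-V/def2-TZVP, 15.5 kcal/mol. Its class, 160 steps computed alike, has a median of -2.1 kcal/mol for that change, with eight of ten from -2.6 kcal/mol to -1.7 kcal/mol: this step lies inside that span. What to allow for on a next step of this class computed alike: 0.5 kcal/mol around the barrier at M06-2X/def2-TZVP with the class's median added, as in eight of ten or more of these steps. For this step too the sum came within the allowance: 15.6 kcal/mol, 0.1 kcal/mol from its barrier at ωB97M-V/def2-TZVP.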